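How high is the barrier in each of our molecules, and by how much do the answers part? Let us put the structures on the board. First comes `[c:2]1(c(cc(cc1)OC)OC)[C:6]([N:1]1[CH2:3]C(N(C2CCCCC2)C([C@:4]12CC[C@H](C(C)(C)C)CC2)=O)=O)=[O:5]`, case A. Beside it goes `C[C@H]1N(C[CH2:12][N:11]([C:8](=[O:13])[c:7]2occ[cH:9]2)[C@@H:10]1C)c1nc(N)c2c(n1)cc(c(OC)c2)OC`, case B.

In each the step is a rotation about the carbon-nitrogen bond of a tertiary amide. Let us begin with what the drawings share. Each carbonyl carbon, C6 or C8, is bonded to an aromatic ring and to a ring nitrogen, N1 or N11. That nitrogen carries a methylene carbon, C3 in case A and C12 in case B. The other neighbour of the nitrogen is where the drawings part. In case A, C4 bears no hydrogen: it is a spiro carbon shared with a cyclohexane ring, and it also holds a ring carbonyl. In case B, C10 bears a hydrogen and a methyl group. The aromatic partners differ as well. C2 belongs to a benzene ring with a methoxy group on the adjacent ring carbon, whereas C7 belongs to a furan ring and sits between the ring oxygen and C9.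

Both geometries and energies were taken from a neural network potential named OrbMol v2. We take case A first and set up our energy axis.

The measure is gas-phase electronic energy, from the starting minimum. On that scale we write down an 8.0 kcal/mol barrier for case A. Each barrier comes from one starting conformer only. Now we follow the atoms around the axis. At the start C4 of case A stands on the side of O5, and at the end C3 does. C6-N1 of case A reads 1.44 Å at the transition state, against 1.39 Å at the start and 1.38 Å at the end. The group joined through C2-C6 of case A turns as well. The step of case A ends 2.0 kcal/mol above its start.

We cross the board to the furan amide and write down a 14.5 kcal/mol barrier for case B. C12 and C10 of case B trade places: C12 is on the side of O13 at the start, C10 at the end. At the transition state the torsion angle O13-C8-N11-C12 of case B comes to 69°; it is about 5° at the start and about 160° at the end. The torsion angle O13-C8-N11-C10 of case B is about -155° at the start, -66° at the saddle point and about -5° at the end. At the saddle point both groups on N11 of case B lean toward O13, one on each face of the carbonyl plane. At the start C8-N11 of case B is 1.37 Å, at the saddle point 1.43 Å, at the end 1.36 Å. The total of the bond angles around N11 of case B reads about 345° at the saddle point, against 357° at the start and 359° at the end. At the start C8-O13 of case B is 1.22 Å, at the saddle point 1.21 Å, at the end 1.22 Å. The group joined through C8-C7 of case B turns as well. The departure from flat about C8-C7 of case B reads about 0° at the saddle, against about 35° at the start and about 40° at the end. C8-C7 of case B moves from 1.49 Å through 1.47 Å in the transition structure to 1.49 Å. The end minus the start of case B comes to 0.4 kcal/mol, and the two count as level.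

Now we set the results side by side.

From case A to case B the barrier goes up by 6.5 kcal/mol. The outer parts of the drawings come back into view here: case A has a tert-butyl group on its cyclohexane ring and a cyclohexyl group on its imide nitrogen, and case B has a quinazoline with amino and methoxy groups on its other piperazine nitrogen.

These molecules differ in more than the groups next to the axis. One line of bookkeeping goes under the table of results.

Each molecule has a single computed transition state here, and more may exist. A last note beside our source completes the board.

OrbMol v2 was built to copy ωB97M-V/def2-TZVPD.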